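As drawn, `C[C:8](C)=[N+:4]=[N-:6].C/[CH:2]=[CH:9]/C1CCC1>>C[C:8]1(C)[N:4]=[N:6][C@@H:9](C2CCC2)[C@@H:2]1C` puts two methyl groups on C8 of the diazo partner, one methyl group on C2 of the alkene and a cyclobutyl ring on C9. The other member starts from the alkene `C/[CH:2]=[CH:9]/C1OCCO1`, with a 1,3-dioxolan-2-yl ring on C9, and the carbon joined to C9 in that ring bears two oxygens. The diazo partner is the same in both. C8-C2 and N6-C9 are the two new bonds, C2-C9 drops to a single bond, C8-N4 drops to a single bond, and a ring of five atoms closes. The one change sits on C9, an atom that gains a bond.

The forecaster reasoned that a diazo partner should react with a lower barrier when the alkene is made electron-poorer. The forecaster judged the cyclobutyl group to be nearly neutral. The forecaster argued that the two oxygens of the 1,3-dioxolan-2-yl ring would withdraw electrons inductively. It expected a mild through-space interaction in the transition state as well. The forecaster concluded that the 1,3-dioxolan-2-yl member would have the lower barrier, and it guessed a figure for the gap.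

The level is ωB97M-V/def2-TZVP//B3LYP-D3(BJ)/def2-SVP in the gas phase, the energies are given in electronic energy and a barrier is counted from the separated molecules, unless something else is named. On the order of the two barriers, the blind forecast that the 1,3-dioxolan-2-yl member would have the lower barrier holds: the barrier in electronic energy above the separated molecules at ωB97M-V/def2-TZVP//B3LYP-D3(BJ)/def2-SVP in the gas phase for the cyclobutyl member, 14.5 kcal/mol, is higher than that for the 1,3-dioxolan-2-yl member, 11.4 kcal/mol. The blind forecast of 2.0 kcal/mol for the gap by which the 1,3-dioxolan-2-yl member would lie below the other, both barriers taken in electronic energy above the separated molecules at ωB97M-V/def2-TZVP//B3LYP-D3(BJ)/def2-SVP in the gas phase, came out 1.1 kcal/mol too small, which counts as a hit. Read from one member to the other, the barrier in electronic energy above the separated molecules at ωB97M-V/def2-TZVP//B3LYP-D3(BJ)/def2-SVP in the gas phase of the 1,3-dioxolan-2-yl member lies 3.1 kcal/mol below that of the cyclobutyl member.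

Now to the transition states, where the reacting atoms of each member form a ring of five atoms. N6-C9 is the new bond at the changed carbon, and C8-C2 is the new bond at the other end of the alkene. Those two bonds are the ones to ask about. By bond order is meant the Wiberg bond order in the IAO basis, at B3LYP-D3(BJ)/def2-SVP. Setting the members side by side, the two members are about the same in the C8-C2 distance, the N6-C9 distance, the share of its change in bond order that C8-C2 has made and the share of its change in bond order that N6-C9 has made, all at the transition state. Within the cyclobutyl member, at the transition state of the cyclobutyl member, C8-C2 and N6-C9 are about equally far along. Along the path, the transition state is early in both members.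

The step ends in the rings `C[C@H]1[C@H](C2CCC2)N=NC1(C)C` and `C[C@H]1[C@H](C2OCCO2)N=NC1(C)C`, and the reaction energy in electronic energy between the separate, relaxed molecules of the two sides at ωB97M-V/def2-TZVP//B3LYP-D3(BJ)/def2-SVP in the gas phase for the cyclobutyl member, -43.5 kcal/mol, and that for the 1,3-dioxolan-2-yl member, -44.0 kcal/mol, are about the same. One further comparison of the two barriers comes from the method used for the geometries: the barrier in electronic energy above the separated molecules at B3LYP-D3(BJ)/def2-SVP in the gas phase for the 1,3-dioxolan-2-yl member, 7.8 kcal/mol, is lower than that for the cyclobutyl member, 11.3 kcal/mol.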